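Which way round does `Fc1ccccc1[C:4]#[N+:5][S-:1]` add across the triple bond of `OC[C:2]#[CH:3]`, and do the two orientations differ in their barriers?

Both paths start from these same two molecules and differ in how the alkyne carbons are paired with the two ends of the other molecule. In the sulfur-bearing molecule, C4 carries the fluorophenyl group and is triple-bonded to N5. N5 bears the formal plus charge and is bonded to S1, which bears the formal minus charge. In the alcohol, C2 carries the hydroxymethyl group, and C3 is the terminal alkyne carbon with its hydrogen. Two bonds form on each path, and the two ends of the sulfur-bearing molecule can meet the alkyne in two ways.

The substituted carbon at carbon path is `Fc1ccccc1[C:4]#[N+:5][S-:1].OC[C:2]#[CH:3]>>OC[c:2]1[c:4](-c2ccccc2F)[n:5][s:1][cH:3]1`. Its new bonds are C4-C2 and S1-C3. Reading round the ring of `OC[c:2]1[cH:3][s:1][n:5][c:4]1-c1ccccc1F`, S1 is bonded to N5, N5 to C4, C4 to C2, C2 to C3, and C3 back to S1. The two substituents therefore stand on neighbouring ring carbons.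

The substituted carbon at sulfur path is `Fc1ccccc1[C:4]#[N+:5][S-:1].OC[C:2]#[CH:3]>>OC[c:2]1[s:1][n:5][c:4](-c2ccccc2F)[cH:3]1`. Its new bonds are C4-C3 and S1-C2. In the ring of `OC[c:2]1[cH:3][c:4](-c2ccccc2F)[n:5][s:1]1`, C3 with its hydrogen lies between C4 and C2, and the hydroxymethyl group stands on the carbon bonded to sulfur. As drawn, each product has a five-membered ring of sulfur, nitrogen and three carbons. On both paths, C4-N5 and the bond between the alkyne carbons start as triple bonds and end as ring bonds.

Three questions are open. How far have the new bonds come at each transition state? What barrier does each path have? Where do the two transition states differ in charge?

By bond order is meant the Wiberg bond order in the IAO basis, by charge the IAO charge, at B3LYP-D3(BJ)/def2-SVP.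

Take the orientation that joins C2 to C4. Its optimised structure has C4-C2 at 2.33 Å and S1-C3 at 2.66 Å at the transition state of the substituted carbon at carbon path. Which of these two bonds has come further? S1-C3 and C4-C2 are about equally far along at the transition state of the substituted carbon at carbon path.

The other orientation has C4-C3 at 2.27 Å and S1-C2 at 2.78 Å at the transition state of the substituted carbon at sulfur path. Where do these two structures lie between the starting molecules and the products? The transition state is early in both paths.

Now the energies. Energies are given in electronic energy at ωB97M-V/def2-TZVP//B3LYP-D3(BJ)/def2-SVP in the gas phase, unless something else is named, and a barrier is counted from the separated molecules. For the two transition states, the barrier in electronic energy above the separated molecules at ωB97M-V/def2-TZVP//B3LYP-D3(BJ)/def2-SVP in the gas phase on the substituted carbon at carbon path, 10.2 kcal/mol, and that on the substituted carbon at sulfur path, 9.3 kcal/mol, are about the same. What separates them? The barrier in electronic energy above the separated molecules at ωB97M-V/def2-TZVP//B3LYP-D3(BJ)/def2-SVP in the gas phase of the substituted carbon at sulfur path and that of the substituted carbon at carbon path lie 0.9 kcal/mol apart, which counts as about the same. As the verdict on the two orientations, the substituted carbon at sulfur path and the substituted carbon at carbon path lie too close to name a winner. Each path ends in its own ring, and for these products the reaction energy in electronic energy between the separate, relaxed molecules of the two sides at ωB97M-V/def2-TZVP//B3LYP-D3(BJ)/def2-SVP in the gas phase on the substituted carbon at carbon path, -88.4 kcal/mol, and that on the substituted carbon at sulfur path, -88.7 kcal/mol, are about the same.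

Next come the charges, one atom at a time. At the carbon that carries the fluorophenyl group, the charge on C4 at the transition state of the substituted carbon at carbon path, 0.10 e, and that at the transition state of the substituted carbon at sulfur path, 0.12 e, are about the same. At the sulfur end, the charge on S1 at the transition state of the substituted carbon at carbon path, 0.06 e, is more positive than that at the transition state of the substituted carbon at sulfur path, 0.03 e. What charge do the two alkyne carbons hold in each orientation? The structure with the C4-C2 contact has a charge of -0.09 e on C2 at the transition state of the substituted carbon at carbon path and a charge of -0.22 e on C3. The structure with the C4-C3 contact has a charge of -0.26 e on C3 at the transition state of the substituted carbon at sulfur path and a charge of -0.03 e on C2.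

A second pair of barriers comes from the geometry calculation itself: the barrier in electronic energy above the separated molecules at B3LYP-D3(BJ)/def2-SVP in the gas phase on the substituted carbon at carbon path, 6.4 kcal/mol, and that on the substituted carbon at sulfur path, 5.6 kcal/mol, are about the same.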